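How much does the barrier of this step depend on the kind of calculation, and what do I allow for on the next step of its kind?

Begin with the groups that sit on the reacting atoms in the drawn step: `COc1ccccc1[C:8]#[C:5][CH2:9][O:1][CH:3]=[CH2:6]>>COc1ccccc1[C:8]([CH2:6][CH:3]=[O:1])=[C:5]=[CH2:9]`. The step drawn here, read from left to right, is a propargyl Claisen-type [3,3]-sigmatropic rearrangement to an allene.

In the reactant, O1 is an ether oxygen that carries two carbons. C3 is one of them: it bears one hydrogen and is double-bonded to C6, a methylene end, and the two make up a vinyl group. The other is C9, a methylene carbon that links O1 to the alkyne. The triple bond runs from C5 to C8. C5 bears nothing beyond C9 and C8. C8 bears a benzene ring, and the ring carbon next to the point of attachment carries a methoxy group. No other substituent stands on the six reacting atoms.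

Now the changes. The chain of atoms runs C6, C3, O1, C9, C5, C8, so its two ends are C6 and C8. C6-C8 forms, and O1-C9 breaks. C3-O1 rises to a double bond, and C6-C3 drops to a single bond. C9-C5 rises to a double bond, and C5-C8 drops to a double bond. At the saddle point the reacting atoms form a ring of six atoms.

The product holds an aldehyde and an allene in one molecule. C3 bears O1 as its carbonyl oxygen and keeps its hydrogen, and C6 is a methylene link from C3 to C8. C8 keeps the benzene ring and is the substituted end of the allene, and C9 is its methylene end.

The geometries come from B3LYP-D3(BJ)/def2-SVP; the barriers, electronic energies in the gas phase, count from the reactant at its lowest located minimum. At B3LYP-D3(BJ)/def2-SVP this step's barrier is 28.2 kcal/mol, at B3LYP-D3(BJ)/def2-TZVP 26.8 kcal/mol: a move by -1.4 kcal/mol. The class's own record, 112 steps computed alike: a median move of -1.1 kcal/mol, eight of ten from -1.8 kcal/mol to +0.3 kcal/mol: this step lies inside that span. A next step of this class computed alike: its barrier at B3LYP-D3(BJ)/def2-SVP plus the class's median, give or take 1.4 kcal/mol, is what to expect at B3LYP-D3(BJ)/def2-TZVP: it held in eight of ten or more of these steps. This step's own sum, 27.1 kcal/mol, misses its barrier at B3LYP-D3(BJ)/def2-TZVP by 0.3 kcal/mol: within the allowance; without the median added the miss is 1.4 kcal/mol; this step is one of the 112 steps counted.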